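Read the two drawings first. `CO[C:4]1=[C:8](Cl)[CH2:3][S:7](=O)(=O)[CH2:2]1` and `CO[C:4]1=[C:8](C=O)[CH2:3][S:7](=O)(=O)[CH2:2]1` are both five-membered rings that hold a sulfur with two oxygens on it, and that sulfur comes out as sulfur dioxide. S7 is flanked by two methylene carbons, C2 and C3. C2 is joined to C4, which carries the methoxy group. C3 is joined to C8, which carries the one group that differs: chlorine in the chloro member, a formyl group in the formyl member. C4 and C8 are the two carbons of the ring double bond. In the one step, C3-S7 breaks, C2-S7 breaks, C3-C8 rises to a double bond, C4-C2 rises to a double bond, and C8-C4 drops to a single bond. The diene left behind is `[CH2:3]=[C:8](Cl)[C:4](=[CH2:2])OC` or `[CH2:3]=[C:8](C=O)[C:4](=[CH2:2])OC`. The changed group sits on C8, right next to C3, a carbon that gives up its bond to sulfur.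

The forecaster reasoned that the density held in the two breaking bonds would flow into the growing diene. It pictured C3 taking up some of that density, and it expected the group on C8 to feel it. To the forecaster a formyl group should spread such density through conjugation (a mistake, since a charge on C3 spreads by resonance to C4, not into a group on C8, the middle carbon of that allyl unit), while chlorine would give only weak help. The forecaster concluded that the formyl member should have the lower barrier, and it guessed how wide the gap would be.

Barriers are counted from the reactant at its lowest located minimum; unless something else is named they are given in electronic energy, in the gas phase, at ωB97M-V/def2-TZVP//B3LYP-D3(BJ)/def2-SVP. On the order of the two members, the blind forecast that the formyl member would have the lower barrier does not hold: the barrier in electronic energy above the reactant at its lowest located minimum at ωB97M-V/def2-TZVP//B3LYP-D3(BJ)/def2-SVP in the gas phase for the chloro member, 32.1 kcal/mol, is lower than that for the formyl member, 33.6 kcal/mol. The blind forecast of 2.0 kcal/mol for the gap by which the formyl member would lie below the other, both barriers taken in electronic energy above the reactant at its lowest located minimum at ωB97M-V/def2-TZVP//B3LYP-D3(BJ)/def2-SVP in the gas phase, came out 3.5 kcal/mol too large.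

Stepping from the chloro member to the formyl member, the barrier in electronic energy above the reactant at its lowest located minimum at ωB97M-V/def2-TZVP//B3LYP-D3(BJ)/def2-SVP in the gas phase of the formyl member lies 1.5 kcal/mol above that of the chloro member. A second pair of barriers comes from the method behind the geometries. The barrier in electronic energy above the reactant at its lowest located minimum at B3LYP-D3(BJ)/def2-SVP in the gas phase for the chloro member, 19.2 kcal/mol, and that for the formyl member, 19.8 kcal/mol, are about the same.

Now to the saddle points themselves. The bond orders are of Wiberg's kind, in the IAO basis and the charges are IAO charges, at B3LYP-D3(BJ)/def2-SVP. How far have C3-S7 and C2-S7 come in each member? The two members are about the same in the mean share of their change in bond order that the two breaking bonds have made and the charge on C2, all at the transition state. Along the path, the transition state is central in both members. For how evenly the bonds change, the chloro member has a synchronicity of 0.80 at the transition state of the chloro member, and the formyl member has a synchronicity of 0.85 at the transition state of the formyl member. Sulfur carries 1.55 e on S7 at the transition state of the chloro member, against 1.53 e on S7 at the transition state of the formyl member. Where the step ends, the reaction energy in electronic energy between the separate, relaxed molecules of the two sides at ωB97M-V/def2-TZVP//B3LYP-D3(BJ)/def2-SVP in the gas phase for the formyl member, 16.5 kcal/mol, is higher than that for the chloro member, 12.2 kcal/mol.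

That leaves the carbon beside the changed group. The charge on C3 at the transition state of the chloro member, -0.31 e, is more negative than that at the transition state of the formyl member, -0.27 e. Does the barrier go along with the charge on C3 in this pair?

In this pair the lower barrier in electronic energy above the reactant at its lowest located minimum at ωB97M-V/def2-TZVP//B3LYP-D3(BJ)/def2-SVP in the gas phase goes with the more negative charge on C3 at the transition state.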